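Which bonds have to be made and which broken in `C[N:3]=[N+:6]=[N-:2].COc1ccc(S(=O)(=O)[C:8]#[N:1])cc1>>COc1ccc(S(=O)(=O)[c:8]2[n:3](C)[n:6][n:2][n:1]2)cc1`? As drawn, from left to right, this step is a 1,3-dipolar cycloaddition of an organic azide to a cyano group. The bonds to be made are N3-C8 and N2-N1, and each joins an end of the azide chain to an end of the cyano group. No pair of atoms bonded on the left is parted on the right: N3-N6, N6-N2 and C8-N1 all stand in the product as ring bonds between the same atoms. The azide `C[N:3]=[N+:6]=[N-:2]` is a chain of three nitrogens. N3 carries the methyl group and is drawn with a double bond to N6, which bears a formal positive charge; N6 is drawn with a double bond to N2, the far end of the chain, which bears a formal negative charge. Its partner `COc1ccc(S(=O)(=O)[C:8]#[N:1])cc1` is a sulfonyl cyanide. C8 stands between the sulfur of the sulfonyl group and N1, and a triple bond joins it to N1. The same sulfur carries a benzene ring with a methoxy group para to it. At the saddle point the reacting atoms form a ring of five atoms. What is new in the product `COc1ccc(S(=O)(=O)[c:8]2[n:1][n:2][n:6][n:3]2C)cc1` is a five-membered ring of one carbon and four nitrogens, and the formal charges of the azide are gone from the drawing. In that ring N3 bears the methyl group and its neighbour C8 bears the sulfonyl group. Measured from the separated molecules, the two barriers share one level, B3LYP-D3(BJ)/def2-SVP, which also gave geometries and harmonic frequencies; each gas counts as ideal, 1 atm, 298.15 K; in this class two molecules meet at the saddle point. To reach a free energy of activation the electronic barrier is corrected for zero-point energy, for thermal enthalpy and, through minus the temperature times its change, for entropy. +13.4 kcal/mol: that is the correction of this step, whose barrier is 8.3 kcal/mol in electronic energy and 21.7 kcal/mol in free energy. The entropy term alone comes to +12.9 kcal/mol: at the saddle point two molecules move as one unit, and free motion has turned into vibration. Over 31 counted steps of the class: a median correction of +13.6 kcal/mol, +12.8 kcal/mol to +14.3 kcal/mol for four in five; this step's correction lies inside that range. The rule to carry over: electronic barrier plus 13.6 kcal/mol gives the barrier in free energy, within 0.8 kcal/mol for at least four in five counted steps. 8.3 kcal/mol plus 13.6 kcal/mol makes 21.9 kcal/mol; computed: 21.7 kcal/mol; the gap, 0.2 kcal/mol, lies inside the margin. On the same geometries the more reliable ωB97M-V/def2-TZVP gives this step an electronic barrier of 16.1 kcal/mol.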